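The ring of atoms in which the bonds change can be traced on the reaction as drawn, `c1ccc(O[C:2]([O:9][CH2:6][CH:5]=[CH2:3])=[CH2:7])cc1>>c1ccc(O[C:2](=[O:9])[CH2:7][CH2:3][CH:5]=[CH2:6])cc1`. Which atoms belong to it? Start at C7, the methylene end of a double bond to C2. C2 also carries the phenoxy group and O9. O9 is bonded to C6, C6 is bonded to C5, and C5 is joined by a double bond to the terminal methylene C3. In the reactant these six atoms make an open chain with C7 and C3 at its two ends. At the saddle point the reacting atoms form a ring of six atoms, and its shape is a boat.

Which sigma bonds are made and lost? The two ends of the chain meet: C7-C3 forms. Across the ring, O9-C6 breaks, and this cuts the allyl group away from oxygen. One bond forms and one breaks, and the phenoxy group stands outside all of this.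

What becomes of the two double bonds of the reactant? C7-C2 drops to a single bond, and C5-C3 drops to a single bond. C2-O9 rises to a double bond, and C6-C5 rises to a double bond. Each double bond has thus moved one position along the chain.

What does the product look like? C2 now carries the carbonyl oxygen O9, the phenoxy group and C7, so the ketene acetal has become a phenyl ester. The allyl unit has passed from O9 to C7, and its two ends have changed roles: it was held through C6 and is now held through C3. C5 and C6 form the new terminal double bond of the chain.

Each number in a solvent rests on single points at the gas-phase geometries, in electronic energy at B3LYP-D3(BJ)/def2-SVP, and is set against the gas phase; the barrier is counted from the minimum at the reactant end of the path; up to 0.5 kcal/mol counts as about the same. The calculation finds a barrier of 20.3 kcal/mol in the gas phase.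

In the conductor-like model acetonitrile lowers the barrier by 0.8 kcal/mol and toluene lowers it by 0.4 kcal/mol: the second counts as about the same as in the gas phase. In SMD acetonitrile lowers the barrier by 0.7 kcal/mol and toluene lowers it by 0.5 kcal/mol: the second counts as about the same as in the gas phase. For each solvent the two continuum models, the conductor-like one and SMD, give barriers within 0.5 kcal/mol of each other.

The charges are IAO charges. The labelled atoms as drawn are C2, C3, C5, C6, C7 and O9: C7-C3 forms, O9-C6 breaks, C2-O9 and C6-C5 rise to double bonds, and C7-C2 and C5-C3 drop to single bonds. The labelled atoms bear 0.15 e more charge, whatever its sign, at the transition state than at the reactant end of the path. Of every 100 steps computed alike whose labelled atoms bear over 0.10 e more charge, signs aside, at the transition state, acetonitrile in the conductor-like model lowers the barrier in 64, leaves it about the same in 20 and raises it in 16: this step is one of the 64 with the lower barrier; in SMD acetonitrile lowers this step's barrier.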